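On seeing the structures, the forecaster thought of a hydrogen shift inside a small ring. The reactant `C[CH:8](N)[NH:9][C:6](N)=O` gives two products, `[H]/[N:9]=[C:8](\C)N` and `N[CH:6]=O`. Read off the drawn structures, C8 bears a methyl group, an amino group, H8 and N9, and N9 is bonded to the carbonyl carbon C6, which bears a further amino group. Between reactant and products the bond C8-H8 breaks, the bond N9-C6 breaks and the bond C6-H8 forms. The four reacting atoms H8, C8, N9 and C6 form a ring of four atoms at the transition state.

The forecaster reasoned that the hydrogen would have to bridge two carbons with only one nitrogen between them. It reasoned that orbital overlap in such a bent four-centre arrangement should be poor, so the barrier was expected to be high. The forecaster thought that the amino group on the donor carbon would make the departing hydrogen hydride-like, and that this should temper the cost somewhat. The forecaster judged that the carbonyl carbon would be a reasonable acceptor, though its own amino group was expected to make it a weaker one. The forecaster argued that the bonds given up and the bonds won should come close to balance. From that balance it expected a central transition state. There the forming bond to hydrogen was expected to be partly made, and the breaking bond between nitrogen and the carbonyl carbon was expected to be substantially stretched.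

The RGD1 data set reports no path followed from this saddle point at a DFT level; it assigned the saddle point to this reaction with a trained classifier. The saddle point and the energies are the set's: electronic energies at B3LYP-D3/TZVP in the gas phase, each side as the set optimised it, each molecule on its own. Ours, at B3LYP-D3(BJ)/def2-SVP on the set's geometries, are the bond orders (Wiberg, IAO basis) and the IAO charges.

The geometry of the saddle point comes next. The calculation gives 1.33 Å for C6-H8 and 1.60 Å for C8-H8 and 1.55 Å for N9-C6 at the transition state. The bond orders of the two bonds to hydrogen follow the lengths: the calculation finds a C6-H8 bond order of 0.51 and a C8-H8 bond order of 0.29. For the two bonds at nitrogen it finds an N9-C6 bond order of 0.80 and a C8-N9 bond order of 1.08. On how far each bond to hydrogen has come: C6-H8 stands at 57% of its change in bond order, and C8-H8 stands at 69% of its change in bond order. For the third bond, N9-C6 stands at 30% of its change in bond order. On the bond between nitrogen and the carbonyl carbon and the two bonds to hydrogen: C6-H8 is further along than N9-C6 at the transition state, and at the transition state, N9-C6 is less advanced than C8-H8. On the average over the ring: the three forming and breaking bonds have made 52% of their change in bond order on average at the transition state. The calculation also assigns a synchronicity of 0.79 at the transition state. The migrating hydrogen and its donor carbon carry a charge of -0.02 e on H8 at the transition state and a charge of 0.32 e on C8. The other two ring atoms carry a charge of -0.45 e on N9 and a charge of 0.41 e on C6.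

The energies come after the geometry. The calculation gives a barrier above the reactant that comes to 77.5 kcal/mol. For the two sides it gives a reaction energy that comes to 16.2 kcal/mol. At this level, the separate products lie uphill of the near balance that the forecaster expected. The back reaction has a reverse barrier of 61.3 kcal/mol above the separate products.

The verdicts can now be taken item by item. On the position of the transition state: the blind forecast that the transition state would be central holds: this is a central transition state. On the forming bond to hydrogen: the blind forecast of 1.40 Å for C6-H8 at the transition state is 0.07 Å longer than the calculated value and counts as a hit. On the breaking bond at nitrogen: the forecast of 1.85 Å for N9-C6 is 0.30 Å longer than the calculated value. On the height of the barrier: the blind forecast of 58.0 kcal/mol for the barrier lies 19.5 kcal/mol under the calculated value.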